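Look at what you are given: `FC(F)[C:9]#[N+:6][S-:2]` and `N#CC[N:5]=[CH2:4]`. In the dipole, a difluoromethyl group sits on C9, C9 is triply bonded to N6, N6 carries the positive charge, and S2 at the other end carries the negative one. In the other molecule, a cyanomethyl group sits on N5, and N5 is doubly bonded to C4, a methylene end. What can these two molecules do with each other? Each end of the dipole must find one end of the double bond, and there are two ways of pairing them.

One way joins carbon to nitrogen and sulfur to carbon. In `FC(F)[C:9]#[N+:6][S-:2].N#CC[N:5]=[CH2:4]>>N#CC[N:5]1[C:9](C(F)F)=[N:6][S:2][CH2:4]1`, C9-N5 forms, S2-C4 forms, C9-N6 drops to a double bond, and N5-C4 drops to a single bond. You will meet this as the carbon to dipole sulfur path.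

The carbon to dipole carbon path: this way round is one of two ways in which these two partners could add; calculation alone does not settle which way such partners take in an experiment.

Its bonds are these: in `FC(F)[C:9]#[N+:6][S-:2].N#CC[N:5]=[CH2:4]>>N#CC[N:5]1[S:2][N:6]=[C:9](C(F)F)[CH2:4]1`, C9-C4 forms, S2-N5 forms, C9-N6 drops to a double bond, and C4-N5 drops to a single bond. Notice where the substituents end up. On one path the carbon bearing the difluoromethyl group bonds to the nitrogen bearing the cyanomethyl group; on the other it bonds to the methylene end.

Both products as drawn hold a five-membered ring. In `N#CCN1CSN=C1C(F)F` sulfur sits between a nitrogen and a carbon; in `N#CCN1CC(C(F)F)=NS1` it sits between two nitrogens.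

Two questions now lie open, and they need one term. By bond order is meant the Wiberg bond order in the IAO basis, at B3LYP-D3(BJ)/def2-SVP. How far have the new bonds come at each transition state? And how high is each barrier?

Take the carbon to dipole sulfur path. Where do its two new bonds stand at the saddle point? The optimised structure has 2.05 Å for C9-N5 and 2.82 Å for S2-C4 at the transition state of the carbon to dipole sulfur path. And how much of the bonding is there? The two forming bonds have made 25% of their change in bond order on average. For the balance between the pair, the calculation finds a synchronicity of 0.88 at the transition state of the carbon to dipole sulfur path.

Now turn to the carbon to dipole carbon path, with its own pair of bonds. The optimised structure there has 2.08 Å for C9-C4 and 2.64 Å for S2-N5 at the transition state of the carbon to dipole carbon path. Again, how much of the bonding is there? The two forming bonds have made 34% of their change in bond order on average. For the balance between this pair, you get a synchronicity of 0.85 at the transition state of the carbon to dipole carbon path.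

How high are the two barriers? The setting, unless another is named: electronic energy, ωB97M-V/def2-TZVP//B3LYP-D3(BJ)/def2-SVP, the gas phase; a barrier is measured from the separated molecules. Set side by side, going from the carbon to dipole carbon path to the carbon to dipole sulfur path lowers the barrier in electronic energy above the separated molecules at ωB97M-V/def2-TZVP//B3LYP-D3(BJ)/def2-SVP in the gas phase by 6.3 kcal/mol, from 9.0 kcal/mol to 2.7 kcal/mol. The carbon to dipole sulfur path is favoured over the carbon to dipole carbon path, of the paths computed.

What sets the two transition states apart? Start with progress: the mean share of their change in bond order that the two forming bonds have made at the transition state of the carbon to dipole sulfur path, 25%, is smaller than that at the transition state of the carbon to dipole carbon path, 34%. Where do they stand along the path? The transition state is early in both paths. And the balance between the forming bonds? The synchronicity at the transition state of the carbon to dipole carbon path, 0.85, and that at the transition state of the carbon to dipole sulfur path, 0.88, are about the same. What about the products you drew at the start? The reaction energy in electronic energy between the separate, relaxed molecules of the two sides at ωB97M-V/def2-TZVP//B3LYP-D3(BJ)/def2-SVP in the gas phase on the carbon to dipole carbon path, -47.0 kcal/mol, is higher than that on the carbon to dipole sulfur path, -55.4 kcal/mol. Finally, you can put the barriers from a second method beside the gap you have just seen: the barrier in electronic energy above the separated molecules at B3LYP-D3(BJ)/def2-SVP in the gas phase on the carbon to dipole carbon path, 3.5 kcal/mol, is higher than that on the carbon to dipole sulfur path, -2.5 kcal/mol.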